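The bonds to make and break are read from the reaction `[H]/[N:7]=[C:3](\C)C(C)C.[H]/N=[CH:4]/[NH2:6]>>CC(C)[CH:3](C)[NH2:7].N=[C:4]=[NH:6]`: C3-H4 and N7-H6 form, C4-H4 and N6-H6 break. The steps of one class all share one pattern of changing bonds between the same elements; in this step a carbon-hydrogen bond forms, a hydrogen-nitrogen bond forms, a carbon-hydrogen bond breaks, a hydrogen-nitrogen bond breaks, a carbon-nitrogen single bond becomes a double bond and a carbon-nitrogen double bond becomes a single bond; the members are steps that start from two molecules, taken from a public data set and computed anew. For the class it counts which bonds change and which of them share an atom, nothing else in the molecules; no member has more than 9 non-hydrogen atoms.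

What are the two molecules? One partner, `[H]/[N:7]=[C:3](\C)C(C)C`, is an imine. Its carbon C3 carries a methyl group and an isopropyl group and is doubly bonded to N7, which carries one hydrogen. The other partner, `[H]/N=[CH:4]/[NH2:6]`, is formamidine. Its carbon C4 carries H4, a double bond to an imine nitrogen and a single bond to N6, an amino nitrogen with H6 and one further hydrogen.

What happens to the carbon-nitrogen bonds? C3-N7 drops to a single bond, and N6-C4 rises to a double bond.

What shape do the reacting atoms take? At the saddle point C3, H4, C4, N6, H6 and N7 form a ring of six atoms.

What is new in the products? The imine has become the amine `CC(C)[CH:3](C)[NH2:7]`: C3 now bears a hydrogen, and N7 bears two. The formamidine has become the carbodiimide `N=[C:4]=[NH:6]`, in which C4 bears only its two doubly bonded nitrogens and N6 bears one hydrogen.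

Gas phase, electronic energies, barriers from the separated molecules; the geometries come from B3LYP-D3(BJ)/def2-SVP. +1.4 kcal/mol: by so much this step's barrier moves from M06-2X/def2-TZVP, 44.0 kcal/mol, to ωB97M-V/def2-TZVP, 45.4 kcal/mol. Of its class 33 steps are computed alike: for them that move has a median of +0.9 kcal/mol, and eight of ten lie between -0.1 kcal/mol and +1.4 kcal/mol: this step lies at the upper edge of that span. The class's median move, +0.9 kcal/mol, is smaller than the allowance, so it is the allowance that counts; for a next step of this class computed alike, add the class's median to its barrier at M06-2X/def2-TZVP and allow 1.0 kcal/mol either way for the barrier at ωB97M-V/def2-TZVP: eight of ten or more of the counted steps lay inside. Left as it stands, this step's 44.0 kcal/mol at M06-2X/def2-TZVP lies 1.4 kcal/mol from its barrier at ωB97M-V/def2-TZVP; adding the median gives 44.9 kcal/mol and leaves 0.5 kcal/mol: within the allowance. This step is itself among the 33 steps counted.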